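`CS[Si:8]C.C1CC1[SiH3:7]`

Two bonds have to form, Si8-Si7 and Si8-H7, and one has to break, Si7-H7. The reaction as drawn is `CS[Si:8]C.C1CC1[SiH3:7]>>CS[Si@@H:8](C)[SiH2:7]C1CC1`. The step drawn here, read from left to right, is an insertion of a silylene into the Si-H bond of a hydrosilane. The silylene in this step bears a group bonded through sulfur on its silicon.

The structures say which atoms take part. In the partner `C[Si:8]SC` the silicon Si8 has two neighbours, the carbon of a methyl group and the sulfur of a methylthio group, and it carries no hydrogen. The other partner, `[SiH3:7]C1CC1`, carries a ring of three carbon atoms. Si7 is bonded to that ring and to three hydrogens, and H7 is one of these three.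

In the product `CS[Si@@H:8](C)[SiH2:7]C1CC1` Si8 has four different neighbours: the methyl carbon, the sulfur, Si7 and the former H7. The sulfur and the methyl carbon stay on Si8 on both sides of the arrow. Si7 keeps the ring and two hydrogens, and it has four neighbours on both sides as well. H7 starts on Si7 and ends on Si8. No bond of the ring stands among those that change, so the three named atoms carry the whole change, and the path can be read through them.

For the energies along that path, the level is B3LYP-D3(BJ)/def2-SVP in the gas phase, the energies are given in electronic energy and a barrier is counted from the complex of the two partners, unless something else is named. For the bonds, bond orders are Wiberg bond orders in the IAO basis. The path runs in one stage.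

Look at Si8, with Si7 and the former H7 as the atoms of its two new bonds: 25% of the way along the stretch of the path in which the bonds change, the electronic energy at B3LYP-D3(BJ)/def2-SVP in the gas phase lies 6.9 kcal/mol above the complex of the two partners; Si8-Si7 measures 2.85 Å (bond order 0.20), Si8-H7 measures 1.96 Å (0.22), Si7-H7 measures 1.52 Å (0.73).

Where on the path does the transition state lie? The transition state is reached at 66% of the stretch of the path in which the bonds change. Si8, Si7 and H7 are again the atoms to look at there: 66% of the way along the stretch of the path in which the bonds change, the electronic energy at B3LYP-D3(BJ)/def2-SVP in the gas phase lies 13.7 kcal/mol above the complex of the two partners; Si8-Si7 measures 2.45 Å (bond order 0.57), Si8-H7 measures 1.70 Å (0.56), Si7-H7 measures 1.71 Å (0.39).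

How high is the barrier? The calculation gives a barrier of 13.7 kcal/mol at B3LYP-D3(BJ)/def2-SVP in the gas phase, in electronic energy, above the complex of the two partners. Beside it stands a barrier of 11.1 kcal/mol at ωB97M-V/def2-TZVP//B3LYP-D3(BJ)/def2-SVP in the gas phase, in electronic energy, above the complex of the two partners.

How far have the bond changes come at the transition state? Judged by how far the bond changes have come at the transition state, 55% on average (under 40% early, over 60% late), the transition state is central; the per cent of the stretch says where it lies on the way, which is another measure.

At 66% of the stretch of the path in which the bonds change, the path is not yet at its end: the energy there lies 46.2 kcal/mol above the minimum at the product end of the path. The step comes with a -32.5 kcal/mol reaction energy at B3LYP-D3(BJ)/def2-SVP in the gas phase, in electronic energy, between the minima at the two ends of the path.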